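`C[C:1]#[N+:6][S-:2].CO/[CH:9]=[CH:8]/C=O>>CO[C@H:9]1[C:1](C)=[N:6][S:2][C@@H:8]1C=O`

`[CH:1]#[N+:6][S-:2].CO/[CH:9]=[CH:8]/C=O>>CO[C@H:9]1[CH:1]=[N:6][S:2][C@@H:8]1C=O`

The two reactions drawn here belong to one class: read from left to right, each is a 1,3-dipolar cycloaddition of a nitrile sulfide to an alkene.

The alkene is the same in the methyl member and the hydrogen member: a three-carbon aldehyde in which C9 carries a methoxy group, C8 carries the aldehyde group, and C9-C8 is the double bond that reacts. The other partner in each is a nitrile sulfide, with C1 triple-bonded to N6, N6 bonded to the sulfur S2, a formal plus charge on N6 and a formal minus charge on S2. In both members two new bonds form: C1-C9 forms at the carbon with the methoxy group, and S2-C8 forms at the carbon with the aldehyde group. No bond breaks outright. C9-C8 drops to a single bond, and C1-N6 drops to a double bond. The one group that differs stands on the nitrile sulfide: the methyl member has a methyl group on C1, and the hydrogen member has a hydrogen atom there. C1 is itself a reacting atom, one end of the new bond to C9. Each product is a neutral molecule with a five-membered ring of three carbons, one nitrogen and one sulfur. The methoxy group and the aldehyde group stay on neighbouring ring carbons.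

The two barriers have the same kind of zero: the separated molecules; which barrier is the lower is said only for gaps over 1.0 kcal/mol; the kind of energy and the medium stay the same throughout: electronic energy, in the gas phase; both levels use one set of geometries, optimised at B3LYP-D3(BJ)/def2-SVP.

At B3LYP/def2-SVP the barrier is 15.1 kcal/mol for the methyl member and 14.0 kcal/mol for the hydrogen member; between the two lies a gap of 1.1 kcal/mol, the hydrogen member being the lower.

The methyl member comes to a barrier of 5.8 kcal/mol at B3LYP-D3(BJ)/def2-SVP, the hydrogen member to one of 6.2 kcal/mol; with 0.4 kcal/mol between the two, the barriers are too close to call.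

With the change of level the methyl member's barrier moves by -9.3 kcal/mol and the hydrogen member's by -7.8 kcal/mol; with its sign, as the hydrogen member's barrier less the methyl member's, the gap reads -1.1 kcal/mol and then +0.4 kcal/mol: a move of 1.5 kcal/mol.

Across 529 counted pairs of 374 reactions in this class, a gap moves by 0.6 kcal/mol in the median where a barrier moves by 9.3 kcal/mol (sizes alone), and by 1.8 kcal/mol or less in eight pairs of ten; of the 321 pairs with a called gap at B3LYP/def2-SVP the order is the same at B3LYP-D3(BJ)/def2-SVP for 228, the other way round for 8 and too close to call for 85; this pair is among those counted.

When a further pair of the class is taken up, take the gap at B3LYP/def2-SVP as the estimate of the gap at B3LYP-D3(BJ)/def2-SVP, usually to within 1.8 kcal/mol; a single barrier is another matter: its median move, 9.3 kcal/mol, is at least twice the gap's, 0.6 kcal/mol; these numbers leave aside how near either level comes to the truth.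

With 1.5 kcal/mol, the move of this pair's gap lies within the allowance of 1.8 kcal/mol; the hydrogen member has the lower barrier at B3LYP/def2-SVP; at B3LYP-D3(BJ)/def2-SVP the two are too close to call.

How often such an estimate holds was counted on some computed cases of the class; for further cases it may hold less often.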